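`CCC[C:4]1=[C:2](C)[CH2:8]O[CH2:6]1`

What has to happen to the bonds H8-H6, H8-C8 and C6-H6 in `CCC[C:4]1=[C:2](C)[CH2:8]O[CH2:6]1>>CCC[c:4]1[c:2](C)[cH:8]o[cH:6]1.[H][H]`? H8-H6 forms, while H8-C8 and C6-H6 break. The step drawn here, read from left to right, is a loss of dihydrogen from a five-membered ring (a 1,4-elimination across the ring). The reactant `CCC[C:4]1=[C:2](C)[CH2:8]O[CH2:6]1` is a dihydrofuran: a ring of five atoms, namely C2, C4, C6, C8 and one oxygen, with a double bond between C2 and C4. The oxygen is bonded to C6 and C8, and each of these two carbons bears two hydrogens in the reactant. A methyl group stands on C2 and a propyl group on C4. The product side holds two molecules: the furan `CCC[c:4]1[cH:6]o[cH:8][c:2]1C`, in which C6 and C8 bear one hydrogen each, and dihydrogen `[H][H]`. In the furan as drawn, C8-C2 and C4-C6 each rise to a double bond, and C2-C4 drops to a single bond. One set of geometries, optimised at B3LYP-D3(BJ)/def2-SVP, serves both levels; each reaction energy is taken between the separate, relaxed molecules of the two sides; all energies are electronic energies in the gas phase. The reaction energy of this step is 12.8 kcal/mol at B3LYP/def2-SVP, 14.5 kcal/mol at B3LYP-D3(BJ)/def2-SVP; that is a shift of +1.7 kcal/mol. Over 210 counted steps of this class, the median shift is +1.7 kcal/mol and eight of ten fall between +1.4 kcal/mol and +2.1 kcal/mol; among those counted, this step lies inside that span. For a further step in this class, the reaction energy at B3LYP-D3(BJ)/def2-SVP is estimated as the one at B3LYP/def2-SVP plus 1.7 kcal/mol, usually to within 0.4 kcal/mol, that span's farthest reach from its median; what the margin covers is the shift's spread among the counted steps, not the error of either level. On this step 12.8 kcal/mol plus 1.7 kcal/mol gives 14.5 kcal/mol, which is the value computed at B3LYP-D3(BJ)/def2-SVP to the tenth.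

How often such an estimate holds was counted on some computed cases of the class; for further cases it may hold less often.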